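`C[C@@:3]1(c2cccc(Cl)c2)[CH2:4][C:6](=O)[O:1]1`

The bonds to mark by label are C4-C6, C3-O1, C4-C3 and O1-C6, in this reaction: `C[C@@:3]1(c2cccc(Cl)c2)[CH2:4][C:6](=O)[O:1]1>>C[C:3](c1cccc(Cl)c1)=[CH2:4].O=[C:6]=[O:1]`. The step drawn here, read from left to right, is a loss of carbon dioxide from a beta-lactone ([2+2] cycloreversion to an alkene). The left side is one molecule, a four-membered lactone ring made of an oxygen, a substituted carbon, a methylene and a carbonyl carbon. C3 carries a methyl group and a phenyl ring with chlorine at the meta position, and it is bonded to O1 and C4. C4 is the methylene, with two hydrogens, and it links C3 to C6. C6 is the carbonyl carbon, with a double bond to an oxygen outside the ring and a single bond to O1. C3 has four different partners, and the drawing gives it one fixed configuration. The right side has two molecules. The first, `[CH2:4]=[C:3](C)c1cccc(Cl)c1`, is an alkene with the methyl group and the chlorinated phenyl ring on C3 and a methylene end at C4. The second, `O=[C:6]=[O:1]`, is carbon dioxide, built from C6, O1 and the carbonyl oxygen. C4-C6 breaks, and C3-O1 breaks. C4-C3 rises to a double bond, and O1-C6 rises to a double bond. The stereocentre at C3 is gone in the alkene, where C3 has three partners. By reaction energy is meant the difference between the separate, relaxed molecules of the two sides; the comparison is of electronic energies in the gas phase; the two levels differ in how the energy is computed, not in the structures: the geometries are those of B3LYP-D3(BJ)/def2-SVP. This step's reaction energy is -8.6 kcal/mol at B3LYP-D3(BJ)/def2-SVP and -7.1 kcal/mol at ωB97M-V/def2-TZVP: a shift of +1.5 kcal/mol. Among the 172 steps counted for this class, the same change of level shifts the reaction energy by +1.2 kcal/mol in the median, by +0.3 kcal/mol to +1.7 kcal/mol in eight of ten; this step is among those counted and lies inside that span. For a further step of this class, the class's rule gives that step's reaction energy at ωB97M-V/def2-TZVP as the one at B3LYP-D3(BJ)/def2-SVP plus 1.2 kcal/mol; 0.9 kcal/mol is the margin (how far that span reaches from its median); it is the shift's spread that the margin measures: how near either level comes to the true value is another matter. For this step the rule yields -8.6 kcal/mol plus 1.2 kcal/mol, that is -7.4 kcal/mol; at ωB97M-V/def2-TZVP the calculation gives -7.1 kcal/mol, a gap of 0.3 kcal/mol, inside the margin.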